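In `F[C:8](=[CH2:1])[CH:3]=[O:4]` the fluorine sits on C8, and C8 stands between the methylene end C1 and the aldehyde carbon C3, whose oxygen is O4. In `CCO[CH:6]=[CH2:2]` the ethoxy group sits on C6, and C2 is the methylene end of the double bond, carrying no substituent. The chain C1, C8, C3, O4 has two open ends and the ether offers two carbons: a ring of six atoms can close in two orientations.

On path 1 and path 2, C1-C2 forms and O4-C6 forms, and the ring of `CCO[C@@H:6]1[CH2:2][CH2:1][C:8](F)=[CH:3][O:4]1` closes with C6, the carbon that bears the ethoxy group, bound to O4. On path 3 and path 4, C1-C6 forms and O4-C2 forms, and `CCO[C@H:6]1[CH2:2][O:4][CH:3]=[C:8](F)[CH2:1]1` closes with C6 bound to C1. In all four, C8-C3 rises to a double bond, C1-C8 drops to a single bond, C3-O4 drops to a single bond and C2-C6 drops to a single bond.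

Each orientation comes under two names. Path 1 and path 3 are endo, path 2 and path 4 are exo, and on all four the reacting atoms form a ring of six atoms at the transition state. Three things stay open. How high is each barrier? Does the orientation or the endo and exo name go with the barrier? And which further quantity goes with it?

For the bonds that change, bond orders are Wiberg bond orders in the IAO basis, at B3LYP-D3(BJ)/def2-SVP. How far has each forming bond come at its transition state? Take path 1, where C1-C2 has made 54% of its change in bond order at the transition state of path 1, and O4-C6 has made 17% of its change in bond order. Path 3 has the other orientation and the same endo name. There C1-C6 has made 51% of its change in bond order at the transition state of path 3, and O4-C2 has made 37% of its change in bond order. Path 2 is exo and forms the bonds of path 1. Here C1-C2 has made 51% of its change in bond order at the transition state of path 2, and O4-C6 has made 18% of its change in bond order. Path 4 is exo and forms the bonds of path 3. Here C1-C6 has made 49% of its change in bond order at the transition state of path 4, and O4-C2 has made 43% of its change in bond order.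

How high are the four barriers? Energies are given in electronic energy at ωB97M-V/def2-TZVP//B3LYP-D3(BJ)/def2-SVP in the gas phase, unless something else is named, and a barrier is counted from the separated molecules. In the calculation the four paths line up in rising order of the barrier in electronic energy above the separated molecules at ωB97M-V/def2-TZVP//B3LYP-D3(BJ)/def2-SVP in the gas phase: path 1, 19.8 kcal/mol, and path 2, 20.5 kcal/mol, about the same; path 3, 32.6 kcal/mol; path 4, 34.8 kcal/mol.

Path 1 and path 2 have the same new bonds and different names. The barrier in electronic energy above the separated molecules at ωB97M-V/def2-TZVP//B3LYP-D3(BJ)/def2-SVP in the gas phase of path 2 and that of path 1 lie 0.7 kcal/mol apart, which counts as about the same. Path 1 and path 2 lie too close to name a winner. Now the other orientation. Set against path 3, the barrier in electronic energy above the separated molecules at ωB97M-V/def2-TZVP//B3LYP-D3(BJ)/def2-SVP in the gas phase of path 1 lies 12.8 kcal/mol below that of path 3. Set against path 4, the barrier in electronic energy above the separated molecules at ωB97M-V/def2-TZVP//B3LYP-D3(BJ)/def2-SVP in the gas phase of path 1 lies 15.0 kcal/mol below that of path 4.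

What sets the transition states apart? Each has two forming bonds, and the next question is how even the pair is. The calculation places the paths in rising order of the synchronicity at the transition state: path 1, 0.48, and path 2, 0.53, about the same; path 3, 0.84; path 4, 0.94. Which bond has come further on the two paths that share C1-C2? At the transition state of path 1, C1-C2 is further along than O4-C6, and C1-C2 is further along than O4-C6 at the transition state of path 2.

Where does each transition state stand on its path? The transition state of path 1 is early, and the transition state of path 2 is early. The transition state of path 3 is central, and the transition state of path 4 is central.

What do the two forming bonds reach as a pair? On average the two forming bonds stand at 35% of their change in bond order at the transition state of path 1, and on average the two forming bonds stand at 35% of their change in bond order at the transition state of path 2. On average the two forming bonds stand at 44% of their change in bond order at the transition state of path 3, and on average the two forming bonds stand at 46% of their change in bond order at the transition state of path 4. Does this share go along with the barrier?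

Among the four paths, in every pair that differs in both, the lower barrier in electronic energy above the separated molecules at ωB97M-V/def2-TZVP//B3LYP-D3(BJ)/def2-SVP in the gas phase goes with the smaller mean share of their change in bond order that the two forming bonds have made at the transition state; in one further pair the barrier differs though that share does not.

Now the reaction energies. Path 1 and path 2 end at `CCO[C@@H]1CCC(F)=CO1`, and path 3 and path 4 end at `CCO[C@H]1COC=C(F)C1`. The computed values stand in rising order of the reaction energy in electronic energy between the separate, relaxed molecules of the two sides at ωB97M-V/def2-TZVP//B3LYP-D3(BJ)/def2-SVP in the gas phase: path 1, -33.2 kcal/mol, and path 2, -33.2 kcal/mol, about the same; path 3, -25.4 kcal/mol, and path 4, -25.4 kcal/mol, about the same. Does the reaction energy go along with the barrier?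

Among the four paths, in every pair that differs in both, the lower barrier in electronic energy above the separated molecules at ωB97M-V/def2-TZVP//B3LYP-D3(BJ)/def2-SVP in the gas phase goes with the lower reaction energy between the separate, relaxed molecules of the two sides; in one further pair the barrier differs though the reaction energy does not.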